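The forecaster worked like a chemist at the board: it had the structures and the bonds that change, and it had no number of the calculation. The drawing is this: `O=C(C[N:7](C)Cc1cn(nc1C)C)Nc1ccc(Br)cc1.C[CH2:5][Br:8]>>Cc1nn(C)cc1C[N@+:7](C)(CC(=O)Nc1ccc(Br)cc1)[CH2:5]C.[Br-:8]`. The change drawn is a halide displacement at carbon by a tertiary amine. In the drawing, N7 of the substrate forms a new bond to C5 of the bromoethane, and C5-Br8 breaks to give bromide.

The forecaster reasoned that two neutral molecules would become an ion pair, and that only the molecule itself could stabilise the separating charge. It thought N7 a reasonably good nucleophile, but it thought the three carbon groups on N7 and the nearby carbonyl would cost something. The forecaster judged that the methyl group on C5 would add to that cost. The amide group should pay some of it back, since it could swing toward the departing bromide. The bromoaryl and pyrazole groups might help with the charge as well. The forecaster reasoned that joining two molecules into one would add a free-energy cost on top of the electronic barrier. It also judged that the charge separation would demand a stretched C5-Br8 bond, and that the forming N7-C5 bond would be fairly advanced. The forecaster guessed one figure for the barrier and one for each of the two distances.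

Now the numbers. Both geometries and energies were obtained with a neural network potential named OrbMol v2. Values are gas-phase free energy (298 K, 1 atm, Grimme's treatment of low modes), counted from the separate molecules, if nothing else is said. The step comes out with a barrier of 35.9 kcal/mol. The blind forecast of 30.0 kcal/mol for the barrier lies 5.9 kcal/mol under the calculated value. One initial conformer stands behind the barrier.

Next comes the geometry of the saddle point, where the three reacting atoms make an angle N7-C5-Br8 of 157° at the transition state. Bond orders (Wiberg) and charges are those of GFN2-xTB. Between the two reactants, the substrate has given up charge at the transition state, and the bromoethane has taken up charge at the transition state.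

Take the carbon-bromine bond next. The bromoethane brings a C5-Br8 distance of 1.96 Å at the reactant end. The saddle point shows C5-Br8 with a bond order of 0.55 at the saddle and a C5-Br8 distance of 2.51 Å at the transition state. The forecast of 2.55 Å for C5-Br8 is 0.04 Å longer than the calculated value.

On the nitrogen side, the new bond comes out as an N7-C5 distance of 1.51 Å at the path's end. The saddle point has N7-C5 with a bond order of 0.32 at the saddle point and an N7-C5 distance of 2.05 Å at the saddle. The guess of 2.05 Å for N7-C5 is exactly the calculated value. The potential approximates ωB97M-V/def2-TZVPD.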